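How far along its path does the saddle point of this step lie, and does it go with its class?

At the reactant end of the path no bond has started to change, and the reaction as drawn is `O=CC[C:9](CC=O)=[O+:8][O-:3].[OH2:4]>>O=CC[C:9](CC=O)([O:8][OH:3])[OH:4]`. The step drawn here, read from left to right, is a gas-phase addition of the O-H bond of a single water or alcohol molecule across a carbonyl oxide.

The left-hand partner is the carbonyl oxide `O=CC[C:9](CC=O)=[O+:8][O-:3]`. Its central carbon, C9, carries a double bond to O8, and O8 is bonded in turn to the terminal oxygen O3. As drawn, O8 bears a positive formal charge and O3 a negative one. The other partner is water `[OH2:4]`, in which O4 holds H4 and a second hydrogen. The product is `O=CC[C:9](CC=O)([O:8][OH:3])[OH:4]`.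

Besides O8, C9 bears two identical arms. Each arm is a methylene group attached to C9 and ending in a formyl group, which puts each aldehyde carbon two bonds from C9. No hydrogen sits on C9. Both methylene groups and both formyl groups stand unchanged in the product as drawn.

Two bonds form and one breaks. C9-O4 forms, which joins the water oxygen to the central carbon. O3-H4 forms, which places H4 on the terminal oxygen. O4-H4 breaks, which takes that same hydrogen from the water oxygen. C9-O8 drops to a single bond. H4 thus passes from O4 to O3, while the second hydrogen of the water stays on O4.

At the product end, O4 is a hydroxy group on C9, and O8 and O3 make up a hydroperoxy group on C9, with O8 attached to the carbon and the former H4 on O3. C9 starts with three neighbours and ends with four: the two methylene carbons, O4 and O8. Both formal charges of the carbonyl oxide are gone in the drawn product.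

At B3LYP-D3(BJ)/def2-SVP in the gas phase: electronic energies, counted from the complex of the two partners; a bond's progress is the share made of its change in Wiberg bond order between the path's two ends. 10.2 kcal/mol up to the saddle point, -28.3 kcal/mol from end to end of the path. At the saddle point C9-O4 measures 2.02 Å (bond order 0.34), O3-H4 measures 1.39 Å (bond order 0.32) and O4-H4 measures 1.11 Å (bond order 0.57). The 79 steps of its class, computed alike, have a median of 27% for how far the three forming and breaking bonds have come at the saddle point, and eight of ten lie between 20% and 32%; here it is 29% on the mean: this step lies inside that span. These steps split at their median reaction energy, -31.0 kcal/mol: the more downhill half has its saddle points at a median of 23%, the other half at 29%: in this class the bonds have come less far at the saddle points of the more downhill steps; this step is of the less downhill half. Beside two other classes computed alike, from the most downhill on, each with its median reaction energy and the median of how far the bonds have come at its saddle points: a 1,5-electrocyclisation of a C-vinyl nitrile ylide, 73 steps: -42.9 kcal/mol, 25%; this step's class, 79 steps: -31.0 kcal/mol, 27%; a loss of dihydrogen from a cyclohexa-1,4-diene to an arene, 113 steps: -2.4 kcal/mol, 48%. In this step's class the bonds have come within 7 points of the class's median in eight of ten or more of the steps: so much to allow for on a next step of the class; less far the more downhill that next step is.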